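This case concerns how much of a transition state can be read from a drawing. The forecaster could see the structures, the bonds that change, the level and the medium, and what was asked; it could see no number of the calculation, neither an energy nor a length. The step before it is `N#Cc1ccc([C:5]2=[C:1](C#N)[C:10](=[O:7])[C:2](=[O:3])[O:8]2)cc1>>N#Cc1ccc([C:5]([C:1](C#N)=[C:10]=[O:7])=[O:8])cc1.[C-:2]#[O+:3]`. As drawn, from left to right, this step is a loss of carbon monoxide from a furan-2,3-dione to an alpha-oxoketene.

The drawn reactant, `N#C[C:1]1=[C:5](c2ccc(C#N)cc2)[O:8][C:2](=[O:3])[C:10]1=[O:7]`, is a five-membered ring of C5, C1, C10, C2 and O8. C2 carries O3 and is bonded to both C10 and the ring oxygen O8. C10 carries O7, C1 carries a cyano group, and C5 carries an aryl ring with a second cyano group. The drawing places a double bond between C1 and C5. Two bonds break, O8-C2 and C2-C10, so C2 leaves with O3 as carbon monoxide, `[C-:2]#[O+:3]`. What stays behind is `N#C[C:1](=[C:10]=[O:7])[C:5](=[O:8])c1ccc(C#N)cc1`: C1-C5 drops to a single bond, while C10-C1 and O8-C5 each rise to a double bond; in the departing carbon monoxide, C2-O3 rises to a triple bond. C2-C10 joins two carbonyl carbons, whereas O8-C2 joins a carbonyl carbon to the ring oxygen.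

The forecaster expected the conjugating substituents to lower the barrier slightly. The forecaster reasoned that C2-C10 would be the weaker bond and would be the more stretched at the transition state. It expected O8-C2 to stretch less, with partial double-bond character building at C5. The forecaster judged that both bonds would be substantially but not fully broken and that the departing carbon monoxide would not yet be linear, though this last idea is mistaken, since a diatomic cannot be bent. It concluded that the transition state would lie in the central region of the path.

The height of the step comes next, and it needs a stated setting. The setting, unless another is named: electronic energy, ωB97M-V/def2-TZVP//B3LYP-D3(BJ)/def2-SVP, the gas phase, with a barrier measured from the minimum at the reactant end of the path. On the geometries optimised at B3LYP-D3(BJ)/def2-SVP, the saddle point's and those of the minima on both sides, the barrier in electronic energy above the minimum at the reactant end of the path in the gas phase comes to 31.5 kcal/mol at B3LYP-D3(BJ)/def2-SVP, 29.3 kcal/mol at M06-2X/def2-TZVP, 38.2 kcal/mol at PBE0-D3(BJ)/def2-SVP, 35.1 kcal/mol at PBE0-D3(BJ)/def2-TZVP and 28.0 kcal/mol at ωB97M-V/def2-TZVP. The blind forecast of 29.0 kcal/mol for the barrier in electronic energy above the minimum at the reactant end of the path at ωB97M-V/def2-TZVP//B3LYP-D3(BJ)/def2-SVP in the gas phase proved 1.0 kcal/mol too high, which counts as a hit. The overall step carries a reaction energy of 13.7 kcal/mol in electronic energy between the minima at the two ends of the path at ωB97M-V/def2-TZVP//B3LYP-D3(BJ)/def2-SVP in the gas phase.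

The geometry of the ring bonds at C2 is the next question. The ester bond has O8-C2 at 1.40 Å at the reactant end of the path and O8-C2 at 2.20 Å at the transition state. The forecast of 1.78 Å for O8-C2 proved 0.42 Å too short. The carbon-carbon bond has C2-C10 at 1.55 Å at the reactant end of the path and C2-C10 at 2.18 Å at the transition state. The forecast of 2.05 Å for C2-C10 proved 0.13 Å too short, which counts as a hit. The guess that C2-C10 would be the more stretched bond does not hold: O8-C2 has lengthened more. The saddle point itself has a single imaginary frequency of 165i cm-1; of the stretching of the two breaking bonds in the imaginary mode, C2-C10 makes up 69%.

Lengths leave open how much bonding remains, and that calls for a further measure. By bond order is meant the Wiberg bond order in the IAO basis, by charge the IAO charge, at B3LYP-D3(BJ)/def2-SVP. The two breaking bonds show an O8-C2 bond order of 0.17 at the transition state and a C2-C10 bond order of 0.29. Elsewhere in the ring the same structure has an O8-C5 bond order of 1.66, a C10-C1 bond order of 1.38 and a C1-C5 bond order of 1.09. The departing carbon, for its part, appears as C2 with a charge of 0.47 e at the reactant end of the path and C2 with a charge of 0.25 e at the transition state. On the question of sequence, along the path O8-C2 changes before C2-C10, and along the path the bonds change in one stage. Measured against the whole path, O8-C2 stands at 83% of its change in bond order at the transition state, while C2-C10 stands at 68% of its change in bond order. On average the two breaking bonds stand at 75% of their change in bond order. The blind forecast that the transition state would be central does not hold: the transition state is late.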